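`C[C:7]#[C:3]C.C1CCC([S:2][OH:4])C1`

Two bonds have to be made and one has to be broken: C7-H4 and C3-S2 form, and O4-H4 breaks, in `C[C:7]#[C:3]C.C1CCC([S:2][OH:4])C1>>C/[CH:7]=[C:3](\C)[S@:2](C1CCCC1)=[O:4]`. One partner, `C[C:7]#[C:3]C`, is a chain of four carbons with a triple bond in the middle; C3 and C7 are the two carbons of that triple bond, and each carries a methyl group. The other partner, `[OH:4][S:2]C1CCCC1`, has a five-membered carbon ring on S2, and S2 also holds O4, which carries H4. Reading across the arrow, H4 goes from O4 to C7 and S2 takes up C3. So in the drawn product C7 carries the former H4 and a methyl group, C3 carries S2 and a methyl group, C7 and C3 are joined by a double bond, and S2 is doubly bonded to O4. The five-membered ring and both methyl groups are drawn alike on both sides.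

As drawn, from left to right, this step is a syn addition of a sulfenic acid to an alkyne over five centres, giving the vinyl sulfoxide.

For a practical chemist three things are open: where the transition state stands on the path, how high it stands, and how the two bonds on H4 go relative to each other.

The level is B3LYP-D3(BJ)/def2-SVP in the gas phase, the energies are given in electronic energy and a barrier is counted from the complex of the two partners, unless something else is named. Bond orders are Wiberg bond orders in the IAO basis.

The bonds to watch are C7-H4, C3-S2 and O4-H4. For these three, in the calculation, the point at 2% of the stretch of the path in which the bonds change has an electronic energy at B3LYP-D3(BJ)/def2-SVP in the gas phase of 9.6 kcal/mol above the complex of the two partners, with 1.93 Å for C7-H4 (bond order 0.07), 2.80 Å for C3-S2 (0.07), 0.99 Å for O4-H4 (0.79).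

Where does the transition state lie? The transition state comes at 44% of the stretch of the path in which the bonds change. Early or late is judged here by the bond orders: on average the three forming and breaking bonds have come 41% of their way at the transition state (early under 40%, late over 60%), which makes it central; the place on the way, in per cent of the stretch, is a second measure. How high does it stand? The calculation finds a barrier that comes to 20.9 kcal/mol in electronic energy above the complex of the two partners at B3LYP-D3(BJ)/def2-SVP in the gas phase. Right beside that stands a barrier that comes to 24.3 kcal/mol in electronic energy above the complex of the two partners at ωB97M-V/def2-TZVP//B3LYP-D3(BJ)/def2-SVP in the gas phase.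

Now H4, the atom that changes partners. Do O4-H4 and C7-H4 change together, or one after the other? Along the path O4-H4 and C7-H4 change together. For the two bonds on H4, O4-H4 has made half of its change by 46% of the stretch of the path in which the bonds change, and C7-H4 has made half of its change by 46% of that stretch. At the transition state, O4-H4 and C7-H4 are about equally far along.

S2 is the other atom to watch. Where on the stretch does C3-S2 reach the middle of its change? C3-S2 has made half of its change by 47% of the stretch of the path in which the bonds change. Along the path the bonds change in one stage.

Then, on the far side of the transition state, the same three bonds are the ones to look at. In the calculation, the point at 76% of the stretch of the path in which the bonds change has an electronic energy at B3LYP-D3(BJ)/def2-SVP in the gas phase of 3.8 kcal/mol above the complex of the two partners, with 1.11 Å for C7-H4 (bond order 0.81), 2.09 Å for C3-S2 (0.71), 1.72 Å for O4-H4 (0.10).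

The path goes on beyond the point at 76% of that stretch: the energy there is still 16.3 kcal/mol above the minimum at the product end of the path. The step as drawn has a reaction energy of -12.5 kcal/mol in electronic energy between the minima at the two ends of the path at B3LYP-D3(BJ)/def2-SVP in the gas phase.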